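Notes to self, one step: `c12c(cc(C([C:4](CSCc3ccccc3)=[CH2:6])=O)cc1)ccc(c2)N(C)C.[N:7](C)(C)[CH2:2]>>C(c1ccccc1)SC[C:4](C(=O)c1cc2c(cc(N(C)C)cc2)cc1)[CH2:6][CH2:2][N:7](C)C`.

The forecaster's first thought: the dimethylaminomethyl radical should be strongly nucleophilic, because the lone pair on N7 would raise the energy of the singly occupied orbital at C2. It reasoned that the alkene should be electron-poor through conjugation with the carbonyl group. The forecaster expected the dimethylaminonaphthyl group to reduce that acceptor strength slightly. The polar match should therefore be good. The forecaster reasoned that attack at C6 should be easy, with the benzylthiomethyl branch out on C4. The new radical at C4 would be tertiary and next to the carbonyl group, so the step should be clearly exothermic. The forecaster concluded that these points should give an early transition state with a long forming bond. It expected that bond to be slightly longer than for a simple alkyl radical adding to an unactivated alkene. On the barrier, the forecaster reasoned that the aromatic surface and sulfur atom of the substrate should hold the small radical through dispersion. It argued that some of that binding would be lost at the oriented transition state, which should raise the apparent barrier somewhat.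

As drawn, the step is an addition of a carbon radical to the methylene carbon of an alkene that bears a carbonyl group.

In the drawing, C6 is the methylene end, C4 carries the carbonyl group and the benzylthiomethyl branch, and N7 is bonded to C2.

A neural network potential named OrbMol v2 gave the energies and geometries. Energies come first: the zero is the two partners' complex, with gas-phase electronic energy. The attack of C2 on C6 has a barrier that comes to 3.5 kcal/mol. The blind forecast of 5.0 kcal/mol for the barrier lay 1.5 kcal/mol too high. For the whole step the calculation finds a -25.2 kcal/mol reaction energy between the minima at either end. The barrier is counted from a single arrangement and conformer of the partners, and a lower one may exist.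

Now the geometry, one bond at a time. The alkene bond shows C6-C4 at 1.33 Å at the reactant end of the path, a C6-C4 distance of 1.35 Å at the transition state and a C6-C4 distance of 1.48 Å at the path's end. The radical's own bond to nitrogen shows N7-C2 of length 1.37 Å at the reactant end, an N7-C2 distance of 1.37 Å in the transition structure and an N7-C2 distance of 1.45 Å in the path's last minimum. The new bond comes next, with C6-C2 measuring 1.55 Å at the end of the path and a C6-C2 distance of 2.59 Å in the transition structure. The forecast of 2.35 Å for C6-C2 came out 0.24 Å too short. The potential approximates ωB97M-V with def2-TZVPD.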